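In the forecaster's view the lactone ring was the first thing to look at in this reaction: `CC[C@@:9]1(c2ccccc2OC)[CH2:2][C:4](=O)[O:6]1>>CC[C:9](c1ccccc1OC)=[CH2:2].O=[C:4]=[O:6]`.

The step drawn here, read from left to right, is a loss of carbon dioxide from a beta-lactone ([2+2] cycloreversion to an alkene).

What can be read off the drawing is short. The reactant holds a four-membered ring. C9 carries an ethyl group and an aryl ring with a methoxy group in the ortho position, and C2 is a methylene carbon. C2-C4 and C9-O6 break. C2-C9 rises to a double bond, and O6-C4 rises to a double bond.

Which ring bond should give way first? The forecaster reasoned that stretching C9-O6 would put positive charge on C9. It argued that the aryl ring and the alkyl group would stabilize that charge, and that the departing oxygen would keep its electrons. It also reasoned that breaking C2-C4 first would leave a primary carbanion-like centre at C2 with nothing to stabilize it. The forecaster concluded that the transition state would show C9-O6 stretched a long way and C2-C4 only starting to lengthen.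

How high should the climb be? The forecaster argued that breaking two ring bonds through a four-centre geometry with poor overlap would be costly. It reasoned that the aryl and alkyl groups on C9 would lower that cost against an unsubstituted ring.

What should the transition state look like overall? The forecaster judged that one bond mostly broken and the other only slightly stretched would amount to a central transition state.

Now the optimised structures, and the carbon-carbon ring bond comes up now. The path opens with C2-C4 at 1.52 Å at the reactant end of the path, and the optimised structure at the saddle has C2-C4 at 1.67 Å at the transition state. The forecast of 1.75 Å for C2-C4 is 0.08 Å longer than the calculated value and counts as a hit.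

The carbon-oxygen ring bond is next. Its path runs from C9-O6 at 1.49 Å at the reactant end of the path to C9-O6 at 2.31 Å at the transition state. The forecast of 2.15 Å for C9-O6 is 0.16 Å shorter than the calculated value.

How high is the climb, then? Unless something else is named, an energy here is an enthalpy at PBE0-D3(BJ)/def2-SVP on geometries from B3LYP-D3(BJ)/def2-SVP in the gas phase, and a barrier is counted from the reactant at its lowest located minimum. For the two ends of the step, the calculation has a reaction energy in enthalpy between the separate, relaxed molecules of the two sides at PBE0-D3(BJ)/def2-SVP//B3LYP-D3(BJ)/def2-SVP in the gas phase that comes to 0.6 kcal/mol. For the climb itself, it gives a barrier of 35.4 kcal/mol in enthalpy above the reactant at its lowest located minimum at PBE0-D3(BJ)/def2-SVP//B3LYP-D3(BJ)/def2-SVP in the gas phase. The blind forecast of 32.0 kcal/mol for the barrier in enthalpy above the reactant at its lowest located minimum at PBE0-D3(BJ)/def2-SVP//B3LYP-D3(BJ)/def2-SVP in the gas phase lies 3.4 kcal/mol under the calculated value.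

How far has each bond come on the way over the saddle? Charges are IAO charges and bond orders are Wiberg bond orders in the IAO basis, at B3LYP-D3(BJ)/def2-SVP. The two ring bonds that break stand at a bond order of 0.70 for C2-C4 at the transition state and a bond order of 0.13 for C9-O6. The two remaining bonds stand at a bond order of 1.15 for C2-C9 and a bond order of 1.47 for O6-C4. In terms of progress, C2-C4 has covered 26% of the way to its product bond order. For the other ring bond, C9-O6 has covered 85% of the way to its product bond order. On average the two breaking bonds stand at 55% of their change in bond order. The calculation puts a synchronicity of 0.47 at the transition state on this pair of bonds. Along the path the bonds change in one stage.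

One question remains, the overall look of the structure at the saddle. The blind forecast that the transition state would be central holds: the transition state is central. For steps of this kind the more reliable ωB97M-V/def2-TZVP puts the reaction energy about 6 kcal/mol lower than PBE0-D3(BJ)/def2-SVP does, which would make it about -5 kcal/mol in enthalpy for this step. In enthalpy the step is therefore downhill, not uphill.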